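Where does the moving hydrogen stand at the top of this path? We put the reaction on the board: `FC(F)(F)c1cccc([N+:6](=[CH2:10])[CH-:2]/[CH:7]=[CH:4]\[CH3:8])c1>>FC(F)(F)c1cccc([N:6]([CH3:10])/[CH:2]=[CH:7]\[CH:4]=[CH2:8])c1`. The step drawn here, read from left to right, is a [1,6] shift of hydrogen from a methyl group, cis to the dipole on the far carbon of the vinyl group, to the methylene end of a vinyl azomethine ylide, giving an N-methyl-1-aminodiene.

We read the left side from the nitrogen outward. N6 carries the formal positive charge, an aryl ring with a trifluoromethyl group, a double bond to the methylene carbon C10 and a single bond to C2, which holds the formal negative charge. From C2 the chain runs to C7, then across a double bond to C4, and ends in the methyl carbon C8. Comparing the two sides, we see H8-C10 form and H8-C8 break. In the same step, C8-C4 and C7-C2 each rise to a double bond, while C4-C7 and N6-C10 each drop to a single bond. We have three questions for the saddle point: how long are the two bonds to H8, how far has each come, and what charge does H8 carry?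

In the reactant we start from an H8-C8 distance of 1.12 Å at the reactant end of the path. The optimised saddle point has H8-C10 at 1.57 Å and H8-C8 at 1.24 Å at the transition state. Bond orders are Wiberg bond orders in the IAO basis and charges are IAO charges, at B3LYP-D3(BJ)/def2-SVP. In those terms, the saddle point holds H8-C10 with a bond order of 0.30 at the transition state and H8-C8 with a bond order of 0.63. How far has each bond travelled from its starting value? H8-C10 stands at 27% of its change in bond order, and H8-C8 stands at 29% of its change in bond order. Which of the two has come further? At the transition state, H8-C8 and H8-C10 are about equally far along. On the migrating atom itself the calculation has 0.13 e on H8 at the reactant end of the path, and then 0.14 e on H8 at the transition state. Where does that place the saddle point between the two ends? The transition state is early, and the path runs in one stage.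

The remaining questions concern the height of the climb and the place where the step ends. Unless the sentence names something else, read every energy as electronic energy at ωB97M-V/def2-TZVP on geometries from B3LYP-D3(BJ)/def2-SVP in the gas phase and every barrier as measured from the minimum at the reactant end of the path. For this step the calculation gives a 4.8 kcal/mol barrier at ωB97M-V/def2-TZVP//B3LYP-D3(BJ)/def2-SVP in the gas phase, in electronic energy, above the minimum at the reactant end of the path. The step closes with a reaction energy of -31.0 kcal/mol at ωB97M-V/def2-TZVP//B3LYP-D3(BJ)/def2-SVP in the gas phase, in electronic energy, between the minima at the two ends of the path.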